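Which bonds have to change? In `CC(C)(C)C=[C:9]=[O:5].O=[C:4]=[CH:8]Cl>>CC(C)(C)/C=[C:9]1\[O:5][C:4](=O)[C@H:8]1Cl`, C8-C9 forms and C4-O5 forms, while C8-C4 drops to a single bond and C9-O5 drops to a single bond. Each reactant enters with a central carbon that is double-bonded on both sides: C9 in `CC(C)(C)C=[C:9]=[O:5]` and C4 in `O=[C:4]=[CH:8]Cl`. The product `CC(C)(C)/C=[C:9]1\[O:5][C:4](=O)[C@H:8]1Cl` holds a ring of four atoms. In it, O5 links C9 to C4, and C8 links C4 to C9. C8 keeps its chlorine, C4 keeps its second oxygen as a carbonyl group, and C9 keeps its double bond to the carbon that bears the tert-butyl group.

The step drawn here, read from left to right, is a [2+2] cycloaddition of two ketenes to a 4-alkylidene beta-lactone (the diketene type).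

A sceptic wants three things settled before trusting any figure for this step. How high is the saddle point? From what starting point is that height counted? How far does the figure move when other levels treat the same structures?

The convention has to come before the answer: energies are given in electronic energy at ωB97M-V/def2-TZVP//B3LYP-D3(BJ)/def2-SVP in the gas phase, unless something else is named, and a barrier is counted from the separated molecules. With that agreed, the climb to the saddle point comes out as a barrier of 18.7 kcal/mol in electronic energy above the separated molecules at ωB97M-V/def2-TZVP//B3LYP-D3(BJ)/def2-SVP in the gas phase.

From where else can the climb be counted? The same saddle point carries a barrier of 22.7 kcal/mol in electronic energy above the complex of the two partners at ωB97M-V/def2-TZVP//B3LYP-D3(BJ)/def2-SVP in the gas phase.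

What separates the two zeros on the level that produced the structures? Counted from the complex of the two partners the barrier in electronic energy at B3LYP-D3(BJ)/def2-SVP in the gas phase is 6.0 kcal/mol higher than counted from the separated molecules. Keep basis-set superposition in mind: with a double-zeta basis, partners that sit close use each other's basis functions, so the complex and the saddle point both come out a few kcal/mol too low relative to the separated molecules.

The zero is one question and the method is another. What do the other levels say of the very same structures? Keeping the structures of the saddle point and of the minima on both sides as B3LYP-D3(BJ)/def2-SVP gave them, the barrier in electronic energy above the separated molecules in the gas phase is 16.4 kcal/mol at B3LYP-D3(BJ)/def2-SVP, 18.2 kcal/mol at B3LYP-D3(BJ)/def2-TZVP, 18.6 kcal/mol at M06-2X/6-31G(d), 20.0 kcal/mol at ωB97X-D/6-311+G(d,p) and 18.7 kcal/mol at ωB97M-V/def2-TZVP.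

How large is each change when set against the level of the geometries? Taking them in turn, in electronic energy in the gas phase, the change from B3LYP-D3(BJ)/def2-SVP to B3LYP-D3(BJ)/def2-TZVP//B3LYP-D3(BJ)/def2-SVP raises the barrier, counted from the separated molecules, by 1.8 kcal/mol. Next, in electronic energy in the gas phase, the change from B3LYP-D3(BJ)/def2-SVP to M06-2X/6-31G(d)//B3LYP-D3(BJ)/def2-SVP raises the barrier, counted from the separated molecules, by 2.2 kcal/mol. For the third of these changes, in electronic energy in the gas phase, the change from B3LYP-D3(BJ)/def2-SVP to ωB97X-D/6-311+G(d,p)//B3LYP-D3(BJ)/def2-SVP raises the barrier, counted from the separated molecules, by 3.6 kcal/mol.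

Where does the step lead once the ring is closed? The step shows a reaction energy in electronic energy between the minima at the two ends of the path at B3LYP-D3(BJ)/def2-SVP in the gas phase that comes to -26.7 kcal/mol. The step also shows a reaction energy in electronic energy between the minima at the two ends of the path at ωB97M-V/def2-TZVP//B3LYP-D3(BJ)/def2-SVP in the gas phase that comes to -28.6 kcal/mol.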